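The ring of atoms in which the bonds change stands in the reaction as drawn, `C=[C:1]1[C:5](=O)[O:9][C:8]1(C)C>>C=[C:1]=[C:8](C)C.O=[C:5]=[O:9]`. The steps classed with this one are steps that start from one molecule, taken from two public data sets and computed anew; they share one pattern of bonds with it: a carbon-carbon bond breaks, a carbon-oxygen bond breaks, a carbon-carbon single bond becomes a double bond and a carbon-oxygen single bond becomes a double bond. For the class it counts which bonds change and which of them share an atom, nothing else in the molecule; no member has more than 9 non-hydrogen atoms.

The reactant is a four-membered cyclic ester, and its ring is closed by C1, C5, O9 and C8. C5 is the carbonyl carbon of the ester group, and O9 is the ring oxygen bonded to it. C1 lies between C5 and C8 and carries an exocyclic methylene group through a carbon-carbon double bond. C8 is bonded to O9 and carries two methyl groups. In this step C5-C1 breaks and C8-O9 breaks, and these two bonds share no atom. C8-C1 rises to a double bond, and C5-O9 rises to a double bond. At the saddle point the reacting atoms C1, C5, O9 and C8 form a ring of four atoms. One molecule gives two. One product is the allene `C=[C:1]=[C:8](C)C`, in which C1 bears two double bonds, one to the methylene carbon and one to C8. The other is carbon dioxide, `O=[C:5]=[O:9]`, in which C5 bears two double bonds to oxygen, one of them to O9.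

In this class one molecule passes through the saddle point; its barriers here are measured from the minimum at the reactant end of the path, at B3LYP-D3(BJ)/def2-SVP, gas phase, on that level's own geometries and harmonic frequencies. At absolute zero the vibrations still hold energy, the zero-point energy; its change up to the saddle point corrects the electronic barrier. This step's barrier: 39.8 kcal/mol in electronic energy, 36.6 kcal/mol with zero-point energy; the correction is -3.2 kcal/mol. 90 steps of the class are counted: their median correction is -3.1 kcal/mol, and four of five run from -4.0 kcal/mol to -2.4 kcal/mol; this step's correction lies inside that range. The rule to carry over: electronic barrier less 3.1 kcal/mol gives the barrier with zero-point energy, within 0.9 kcal/mol for at least four in five counted steps. Applied here the rule yields 36.7 kcal/mol, the calculation 36.6 kcal/mol; that leaves 0.1 kcal/mol, which is inside the margin.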